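One bond has to be made and one broken in `C/N=[C:4](\N)[C:8](C)(C)[C-:9]=[NH2+:7]>>C/N=[C:4](\N)[C:9]([NH2:7])=[C:8](C)C`: C4-C9 forms and C4-C8 breaks. As drawn, C4 carries the imine nitrogen with its methyl group and an amino group, and it starts out on C8, the carbon with two methyl groups. C8 is joined to C9, which bears the formal negative charge, and C9 is doubly bonded to N7, which bears the formal positive charge. At the product end C4 stands on C9, so C4 has passed from one carbon to its neighbour. In the same step C9-N7 drops to a single bond and C9-C8 rises to a double bond. N7 ends up as an amino group on C9, the two methyl groups stay on C8, and the drawn product carries no charges.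

The saddle point of this step and the minima on both sides were optimised at B3LYP-D3(BJ)/def2-SVP in gas phase. At the saddle point C4, C8 and C9 form a three-membered ring, and C9-N7 lies outside it. Three other levels enter as single points on those structures: B3LYP/def2-SVP, M06-2X/def2-TZVP and ωB97M-V/def2-TZVP. What barrier does the passage of C4 have at the level of the optimisation? What do the single points make of the same saddle point? And how far does the reaction energy differ from level to level?

Throughout, energies are given in electronic energy at B3LYP-D3(BJ)/def2-SVP in the gas phase, unless something else is named, and a barrier is counted from the minimum at the reactant end of the path. The shifts come ahead of the barriers themselves. For this saddle point, set against B3LYP-D3(BJ)/def2-SVP, M06-2X/def2-TZVP//B3LYP-D3(BJ)/def2-SVP raises the barrier, counted from the minimum at the reactant end of the path, by 1.3 kcal/mol, both in electronic energy in the gas phase. On the same saddle point, set against B3LYP-D3(BJ)/def2-SVP, ωB97M-V/def2-TZVP//B3LYP-D3(BJ)/def2-SVP raises the barrier, counted from the minimum at the reactant end of the path, by 3.3 kcal/mol, both in electronic energy in the gas phase. Now the barriers themselves. With the saddle point and the minima on both sides kept as optimised at B3LYP-D3(BJ)/def2-SVP, the barrier in electronic energy above the minimum at the reactant end of the path in the gas phase comes to 30.2 kcal/mol at B3LYP-D3(BJ)/def2-SVP, 29.1 kcal/mol at B3LYP/def2-SVP, 31.4 kcal/mol at M06-2X/def2-TZVP and 33.5 kcal/mol at ωB97M-V/def2-TZVP.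

The two minima remain to be compared. For the reaction, the calculation arrives at a reaction energy in electronic energy between the minima at the two ends of the path at B3LYP-D3(BJ)/def2-SVP in the gas phase that comes to -34.8 kcal/mol. The same pair of minima carries a reaction energy in electronic energy between the minima at the two ends of the path at B3LYP/def2-SVP//B3LYP-D3(BJ)/def2-SVP in the gas phase that comes to -36.1 kcal/mol. Next stands a reaction energy in electronic energy between the minima at the two ends of the path at M06-2X/def2-TZVP//B3LYP-D3(BJ)/def2-SVP in the gas phase that comes to -33.6 kcal/mol. The series closes with a reaction energy in electronic energy between the minima at the two ends of the path at ωB97M-V/def2-TZVP//B3LYP-D3(BJ)/def2-SVP in the gas phase that comes to -31.2 kcal/mol.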